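`[CH2:7]=[N+:2]=[N-:5].CSC1=CC(=O)[CH:1]=[CH:3]C1=O`

Notes to self, starting with the ring where the bonds change: five atoms, C7, N2, N5, C1 and C3, three from one partner and two from the other. The step as drawn: `[CH2:7]=[N+:2]=[N-:5].CSC1=CC(=O)[CH:1]=[CH:3]C1=O>>CSC1=CC(=O)[C@@H:1]2[N:5]=[N:2][CH2:7][C@@H:3]2C1=O`. As drawn, from left to right, this step is a 1,3-dipolar cycloaddition of a diazo compound to an alkene.

Now the partners, atom by atom. `[CH2:7]=[N+:2]=[N-:5]` is a chain of three atoms: C7 is the methylene end, double-bonded to the central N2, which carries the formal plus charge, and N2 is double-bonded to the terminal N5, which carries the formal minus charge. `CSC1=CC(=O)[CH:1]=[CH:3]C1=O` is a six-membered ring with two carbonyl groups opposite each other and two ring double bonds. One double bond carries a sulfur with a methyl group on it. The other is C3-C1, each of its carbons bearing one hydrogen and joined to a carbonyl carbon.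

Bookkeeping from the drawing. Two bonds form: C7-C3 and N5-C1. C7-N2 drops to a single bond, and C3-C1 drops to a single bond. N2-N5 is drawn double on both sides. The product keeps the six-membered ring and its sulfur-bearing double bond, and a new five-membered ring holding C1, N5, N2, C7 and C3 is fused on along C3-C1. C7 ends up as a ring methylene between N2 and C3.

Now the calculation. Here the level is B3LYP-D3(BJ)/def2-SVP in the gas phase, energies are told in electronic energy and a barrier is measured from the complex of the two partners, save where something else is named. By bond order is meant the Wiberg bond order in the IAO basis, by charge the IAO charge. The path runs in one stage.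

Where does the transition state lie? The transition state lies at 42% of the stretch of the path in which the bonds change. The atoms to watch are C7, C3, N5 and C1, the ends of the two new bonds. Once 42% of the stretch of the path in which the bonds change lies behind, the electronic energy at B3LYP-D3(BJ)/def2-SVP in the gas phase has come to 13.4 kcal/mol above the complex of the two partners; C7-C3 measures 2.15 Å (bond order 0.39), N5-C1 measures 2.30 Å (0.29).

How high is the barrier? The calculation finds a barrier of 13.4 kcal/mol above the complex of the two partners, in electronic energy at B3LYP-D3(BJ)/def2-SVP in the gas phase. Beside it stands a barrier of 14.1 kcal/mol above the complex of the two partners, in electronic energy at ωB97M-V/def2-TZVP//B3LYP-D3(BJ)/def2-SVP in the gas phase.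

How far have the forming bonds come at the transition state? At the transition state the two forming bonds stand, on average, at 35% of their change in bond order; under 40% counts as early and over 60% as late, so it is early; the per cent of the stretch measures something else, the place on the way.

The same two bonds, C7-C3 and N5-C1, are the ones to read next. Once 99% of the stretch of the path in which the bonds change lies behind, the electronic energy at B3LYP-D3(BJ)/def2-SVP in the gas phase has come to 15.1 kcal/mol below the complex of the two partners; C7-C3 measures 1.57 Å (bond order 0.93), N5-C1 measures 1.65 Å (0.87).

At 99% of that stretch the path is not yet at its end: the energy there lies 3.4 kcal/mol above the minimum at the product end of the path. The step comes out with a reaction energy of -18.5 kcal/mol between the minima at the two ends of the path, in electronic energy at B3LYP-D3(BJ)/def2-SVP in the gas phase. On the same geometries the more reliable ωB97M-V/def2-TZVP gives this step a reaction energy of -27.0 kcal/mol.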